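`[Rh+2:3]<-1<-2<-3<-4([O:2]C(C(C)(C)C)=[O:6])(<-[c]5(C)[c]1(C)[c]4(C)[c-]3(C)[c]52C)<-[n:1]1c(CC)c2ccccc2cc1-c1nccc[cH:5]1`

The organic partner is an isoquinoline bound to rhodium through its ring nitrogen N1, with an ethyl group on the carbon to one side of N1 and a pyridine ring on the carbon to the other side. The pyridine ring joins through the carbon beside its own nitrogen, which stays off the metal, and the neighbouring carbon on the opposite side of that junction is C5, which bears H5.

`[Rh+2:3]<-1<-2<-3<-4([O:2]C(C(C)(C)C)=[O:6])(<-[c]5(C)[c]1(C)[c]4(C)[c-]3(C)[c]52C)<-[n:1]1c(CC)c2ccccc2cc1-c1nccc[cH:5]1>>[Rh+2:3]<-1<-2<-3<-45(<-[O:2]=C(C(C)(C)C)[OH:6])(<-[n:1]6c(c7ccccc7cc6-c6[c:5]5cccn6)CC)<-[c-]5(C)[c]1([c]4(C)[c]2([c]53C)C)C`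

The change drawn is a metalation of an aromatic carbon by rhodium, with the proton passed to a bound carboxylate. By the drawing, Rh3-C5 and H5-O6 form, and C5-H5 breaks. OrbMol v2 (a neural network potential) produced both geometries and energies. The ligands on Rh3 at the start include pentamethylcyclopentadienyl and pivalate. The carboxylate holds Rh3 through O2, and O6 is its doubly bonded oxygen. After the step, a ring runs through Rh3, N1, the two junction carbons and C5, and the pivalic acid stays on the metal through O2, with the former H5 on O6.

Does the drawing give the full picture of C5 at the start? The drawing leaves it out, but at the start C5 is in contact with Rh3. How far has the metal-carbon bond formed at the top of the path? Rh3-C5 stands at 2.22 Å at the saddle point, against 2.56 Å in the first minimum and 2.03 Å in the second minimum. Where does the proton stand at that point? In the first minimum C5-H5 is 1.09 Å, at the saddle point 1.32 Å. H5-O6 is 1.34 Å in the transition structure and 0.98 Å in the second minimum. What line does it follow on its way across? The angle C5-H5-O6 is 166° at the saddle point. What angles does the new ring frame at the metal? At the saddle point the angle N1-Rh3-C5 is 77°, in the second minimum 79°. The angle O2-Rh3-C5 measures 100° in the transition state. Do the other two donors keep their hold on Rh3? Rh3-O2 is 2.05 Å in the first minimum, 2.10 Å at the saddle and 2.17 Å in the second minimum. Rh3-N1 runs from 2.14 Å in the first minimum to 2.13 Å at the transition state and to 2.13 Å in the second minimum.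

OrbMol v2 aims to copy ωB97M-V/def2-TZVPD; a small network taught at that level on similar steps corrected the electronic energies. Zero-point energy is missing from the electronic energies, while a hydrogen moves in this step. Energies are gas-phase electronic energy, counted from the starting form. On this scale the path crosses an activation barrier of 6.0 kcal/mol. The path began from one starting conformer. The step ends 10.0 kcal/mol below its start. The system is a singly charged cation, computed without a counterion. The start is the form with one carboxylate arm free, and the cost of reaching it from the chelate is not counted.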